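`C[SiH:2](C)[C:6](c1ccc(Br)cc1)=[O:7]`

Si2-O7 is the bond to be made and Si2-C6 the bond to be broken in the reaction as drawn, `C[SiH:2](C)[C:6](c1ccc(Br)cc1)=[O:7]>>C[SiH:2](C)[O:7][C:6]c1ccc(Br)cc1`. The step drawn here, read from left to right, is a 1,2-shift of silicon from carbon to oxygen in an acylsilane. The reactant is a neutral acylsilane in which C6 is a carbonyl carbon with three partners: Si2 through a single bond, O7 through a double bond, and one carbon of a benzene ring that has bromine in the para position. Si2 carries two methyl groups and one hydrogen beside C6, and O7 has C6 as its only partner. The product is a neutral siloxycarbene, with no formal charge drawn on any atom. On this side Si2-O7 is the new bond, and O7 stands as a bridge between Si2 and C6, with a single bond to each. Si2-C6 is gone, and O7 now occupies the fourth position at Si2. C6-O7 drops to a single bond. C6 is drawn with two partners only, O7 and the ring carbon, and it bears no hydrogen. This two-coordinate C6 is the carbene carbon of the product.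
The geometries come from B3LYP-D3(BJ)/def2-SVP and stay the same at both levels; by reaction energy is meant the difference between the reactant and the product, each at its lowest located minimum; the comparison is of electronic energies in the gas phase. The reaction energy of this step is 30.3 kcal/mol at B3LYP-D3(BJ)/def2-SVP, 26.7 kcal/mol at B3LYP-D3(BJ)/def2-TZVP; the shift is -3.6 kcal/mol. For this class (105 counted steps), shifts run from -4.2 kcal/mol to -3.3 kcal/mol in eight cases of ten, with a median of -3.7 kcal/mol; this step is among those counted and lies inside that span. For a further step in this class, the estimate of the reaction energy at B3LYP-D3(BJ)/def2-TZVP is the value at B3LYP-D3(BJ)/def2-SVP less 3.7 kcal/mol, allowing 0.5 kcal/mol, that span's farthest reach from its median; such a margin covers the move from one level to the other and says nothing of the error left at the second. Worked on this step, 30.3 kcal/mol less 3.7 kcal/mol makes 26.6 kcal/mol; the value computed at B3LYP-D3(BJ)/def2-TZVP is 26.7 kcal/mol, 0.1 kcal/mol away, inside the margin.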